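`O=[N+]([O-])/[CH:3]=[CH:9]/[CH:6]=[CH2:1].N#CCOC(=O)[CH:4]=[CH2:8]`

Two new bonds have to be made in this cycloaddition, C1-C8 and C3-C4, and they close a six-membered ring. Along the same path C6-C9 rises to a double bond, while C1-C6, C9-C3 and C8-C4 each drop to a single bond. No bond is lost. The nitro member shows the whole change: `O=[N+]([O-])/[CH:3]=[CH:9]/[CH:6]=[CH2:1].N#CCOC(=O)[CH:4]=[CH2:8]>>N#CCOC(=O)[C@H:4]1[C@@H:3]([N+](=O)[O-])[CH:9]=[CH:6][CH2:1][CH2:8]1`.

Five dienes take part, and each meets the same partner, `[CH2:8]=[CH:4]C(=O)OCC#N`, whose ester group stands on C4. The dienes are `[CH2:1]=[CH:6]/[CH:9]=[CH:3]/[N+](=O)[O-]`, `[CH2:1]=[CH:6]/[CH:9]=[CH:3]/C`, `[CH2:1]=[CH:6]/[CH:9]=[CH:3]/Br`, `[CH2:1]=[CH:6]/[CH:9]=[CH:3]/Cl` and `[CH2:1]=[CH:6]/[CH:9]=[CH:3]/F`: the nitro, methyl, bromo, chloro and fluoro members. All that differs is the group on C3, and C3 is itself one of the atoms that takes up a new bond. The variation thus sits directly on a reacting atom, at one end of the diene. C1-C8 joins two methylene ends, and C3-C4 joins two carbons that each carry a group. As drawn, the members fall into three sets by the atom bound to C3: nitrogen in the nitro member, carbon in the methyl member, a halogen in the bromo, chloro and fluoro members. In every member the reacting atoms form a ring of six at the transition state.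

How high is the barrier, and how much does it move when the group changes? What else changes from member to member along with it?

What follows is electronic energy at ωB97M-V/def2-TZVP on geometries from B3LYP-D3(BJ)/def2-SVP in the gas phase wherever nothing else is named, with each barrier counted from the separated molecules. Setting the nitro diene beside the methyl diene, one finds that the barrier in electronic energy above the separated molecules at ωB97M-V/def2-TZVP//B3LYP-D3(BJ)/def2-SVP in the gas phase for the nitro member, 13.7 kcal/mol, and that for the methyl member, 13.1 kcal/mol, are about the same. For the bromo and chloro pair, the barrier in electronic energy above the separated molecules at ωB97M-V/def2-TZVP//B3LYP-D3(BJ)/def2-SVP in the gas phase for the bromo member, 14.4 kcal/mol, and that for the chloro member, 14.4 kcal/mol, are about the same. The fluoro diene comes with a barrier of 14.2 kcal/mol in electronic energy above the separated molecules at ωB97M-V/def2-TZVP//B3LYP-D3(BJ)/def2-SVP in the gas phase for the fluoro member. The calculation arrives at a range of 1.3 kcal/mol between the lowest and the highest value of the barrier in electronic energy above the separated molecules at ωB97M-V/def2-TZVP//B3LYP-D3(BJ)/def2-SVP in the gas phase in the series.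

The search for a companion quantity begins at the transition state. The bond orders are of Wiberg's kind, in the IAO basis and the charges are IAO charges, at B3LYP-D3(BJ)/def2-SVP. How far have the two new bonds come there? The transition state is early in all five members. The two forming bonds have made 34% of their change in bond order on average at the transition state of the nitro member, and the two forming bonds have made 35% of their change in bond order on average at the transition state of the methyl member.

Which of the two new bonds has come further? At the transition state of the nitro member, C3-C4 is less advanced than C1-C8, and C1-C8 is further along than C3-C4 at the transition state of the methyl member. How evenly do the two bonds change in each member? In rising order of the synchronicity at the transition state: the methyl member, 0.62, and the bromo member, 0.64, and the chloro member, 0.64, and the fluoro member, 0.65, about the same; the nitro member, 0.71.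

Now the distance at the carbon that carries the group. What is the length of C3-C4 at the transition state? In rising order of the length of C3-C4 at the transition state: the nitro member, 2.46 Å; the fluoro member, 2.52 Å, and the bromo member, 2.53 Å, and the chloro member, 2.53 Å, about the same; the methyl member, 2.58 Å.

The charges remain, and here the members are the contrast. C3 bears the group that varies. In rising order of the charge on C3 at the transition state: the bromo member, -0.18 e; the chloro member, -0.13 e; the nitro member, -0.10 e; the methyl member, -0.07 e; the fluoro member, 0.19 e. C4 bears the ester group in all five members. In rising order of the charge on C4 at the transition state: the fluoro member, -0.23 e, and the methyl member, -0.23 e, and the bromo member, -0.21 e, and the chloro member, -0.21 e, about the same; the nitro member, -0.17 e. At C1-C8, the other new bond, the fluoro member has -0.26 e on C1 at the transition state of the fluoro member and -0.23 e on C8. The nitro member has -0.23 e on C1 at the transition state of the nitro member and -0.24 e on C8.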